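`c1cncc([CH2:6][C:1](=[O:8])[N-:5][Cl:2])c1`

Two bonds have to break and one has to form: C6-C1 and N5-Cl2 break, and C6-N5 forms. The step as drawn is `c1cncc([CH2:6][C:1](=[O:8])[N-:5][Cl:2])c1>>c1cncc([CH2:6][N:5]=[C:1]=[O:8])c1.[Cl-:2]`. On the left, C1 is bonded to O8, to the methylene carbon C6 and to N5, and N5 carries both Cl2 and the formal negative charge. C6 also carries a six-membered ring with one ring nitrogen, and the ring appears the same on both sides of the arrow. On the right, C6 is bonded to N5, so the group on C6 has moved from carbon to nitrogen. C1 stands between N5 and O8 in a chain of three atoms, and C1-N5 rises to a double bond as drawn. Cl2 stands alone as a chloride ion, which now holds the negative charge.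

As drawn, from left to right, this step is a Hofmann rearrangement of an N-haloamide anion to an isocyanate and a halide ion.

For the energies along the path, unless something else is named, an energy here is an electronic energy at B3LYP-D3(BJ)/ma-def2-SVP (with p functions on hydrogen) in a conductor-like polarizable continuum model of water, and a barrier is counted from the minimum at the reactant end of the path; the geometries were optimised in that medium too. For the bonds, by bond order is meant the Wiberg bond order in the IAO basis, by charge the IAO charge. The path has a single stage.

The bonds to read along this path are C6-N5, C6-C1 and N5-Cl2. In the calculation, 2% into the stretch of the path in which the bonds change, the electronic energy at B3LYP-D3(BJ)/ma-def2-SVP (with p functions on hydrogen) in a conductor-like polarizable continuum model of water stands at 4.7 kcal/mol above the minimum at the reactant end of the path; C6-N5 is 2.33 Å long (bond order 0.04), C6-C1 is 1.58 Å long (0.87), N5-Cl2 is 1.99 Å long (0.82).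

Where does the transition state lie? The transition state comes at 38% of the stretch of the path in which the bonds change. Judged by how far the bond changes have come at the transition state, 44% on average (under 40% early, over 60% late), the transition state is central; the per cent of the stretch says where it lies on the way, which is another measure.

How high does the transition state stand? The calculation arrives at a barrier in electronic energy above the minimum at the reactant end of the path at B3LYP-D3(BJ)/ma-def2-SVP (with p functions on hydrogen) in a conductor-like polarizable continuum model of water that comes to 14.6 kcal/mol. Beside it stands a barrier in electronic energy above the minimum at the reactant end of the path at ωB97M-V/def2-TZVP//B3LYP-D3(BJ)/ma-def2-SVP (with p functions on hydrogen) in a conductor-like polarizable continuum model of water that comes to 22.1 kcal/mol.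

Which bond has come further at the transition state, N5-Cl2 or one of the two bonds at C6? At the transition state, N5-Cl2 is further along than C6-N5, and at the transition state, N5-Cl2 is further along than C6-C1.

Do the two bonds at N5 that are made and broken change together or one after the other? Along the path C6-N5 lags behind N5-Cl2. In figures, N5-Cl2 reaches half of its change at 30% of the stretch of the path in which the bonds change, and C6-N5 reaches half of its change at 57% of that stretch.

The next look goes to C6-N5, C6-C1 and N5-Cl2 once more. Along the computed path, 50% into the stretch of the path in which the bonds change, the electronic energy at B3LYP-D3(BJ)/ma-def2-SVP (with p functions on hydrogen) in a conductor-like polarizable continuum model of water stands at 11.4 kcal/mol above the minimum at the reactant end of the path; C6-N5 is 2.02 Å long (bond order 0.40), C6-C1 is 1.89 Å long (0.35), N5-Cl2 is 2.58 Å long (0.12).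

At 50% of that stretch the path is not yet at its end: the energy there lies 54.4 kcal/mol above the minimum at the product end of the path. The full step carries a reaction energy of -43.0 kcal/mol in electronic energy between the minima at the two ends of the path at B3LYP-D3(BJ)/ma-def2-SVP (with p functions on hydrogen) in a conductor-like polarizable continuum model of water.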